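The starting molecule is an open chain: a tertiary carbinol carbon carrying a methyl group, a hydroxyl group and an aldehyde group, joined through a methylene group to a methyl-substituted terminal alkene. The drawn product is a cyclopropanol whose neighbouring ring carbon holds a methyl group and an acetaldehyde side chain.

`C[C:6](C[C:1](C)(O)[CH:3]=O)=[CH2:5]>>C[C:6]1([CH2:5][CH:3]=O)C[C:1]1(C)O`

C1-C6 forms, C3-C5 forms and C1-C3 breaks, all in the same step, and the reacting atoms make a ring of four at the transition state.

The IAO charges on the labelled atoms, at B3LYP-D3(BJ)/def2-SVP, in e, each at the reactant end of the path, at the transition state and at the product end: C1 0.19, 0.17, 0.23; C3 0.25, 0.15, 0.28; C5 -0.31, -0.30, -0.29; C6 0.03, 0.17, 0.01.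

C6 is the inner alkene carbon, the one with the methyl group, and it ends as a ring carbon of the cyclopropane; C3 is the aldehyde carbon, which travels from the carbinol carbon to the alkene's methylene end. For these two atoms, C6 is more positive at the transition state than at either end of the path: by 0.14 e than at the reactant end, by 0.16 e than at the product end; C3 is more negative at the transition state than at either end of the path: by 0.10 e than at the reactant end, by 0.13 e than at the product end.

Once more in the order reactant end of the path, transition state, product end, the bonds that change have these Wiberg orders (IAO basis, at B3LYP-D3(BJ)/def2-SVP): C1-C6 0.00, 0.20, 0.92; C3-C5 0.00, 0.80, 1.00; C1-C3 0.93, 0.50, 0.00; C6-C5 1.91, 1.10, 0.99.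

C3-C5 ties the aldehyde carbon to the former alkene terminus, and C1-C6 is the bond that closes the three-membered ring. In the calculation, of the bonds that form or break, C3-C5, which forms, has come furthest at the transition state, 80% of its change in bond order, and C1-C6, which forms, least, 22%.

The synchronicity at the transition state is 0.69: it is counted only over the bonds that form or break (C1-C6, C3-C5 and C1-C3), not over those that only change their order, and 1 would mean that all of them have gone through the same share of their change in bond order.

C1-C3 is the bond between the carbinol carbon and the aldehyde group. The transition state has a single imaginary frequency of 638i cm-1; of the stretching of the three forming and breaking bonds in that mode C1-C3 makes up the largest share, 83%.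

Added up over the changing bonds that end at one atom, the Wiberg orders at the reactant end of the path, at the transition state and at the product end come to: C6 (C1-C6 and C6-C5): 1.91, 1.30, 1.91, lowest at the transition state; C3 (C3-C5 and C1-C3): 0.93, 1.30, 1.00, highest at the transition state.

Where a labelled carbon or hydrogen atom with two or more changing bonds is more positive at the transition state than at either end of the path, the sum of these bonds' orders is lowest at the transition state, by 0.10 or more against both ends, in 84 of every 100 such atoms in the steps computed for this set as this one was, neither lowest nor highest by that much in 15, and highest in 1; C6 belongs to the 84 with the lowest sum at the transition state.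

For this migration of the aldehyde group with closure of the cyclopropane ring, the computed path shows a barrier of 63.0 kcal/mol in electronic energy above the minimum at the reactant end of the path at ωB97M-V/def2-TZVP//B3LYP-D3(BJ)/def2-SVP in the gas phase.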